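`C/[N:5]=[N:1]/[N:6]=[C:3](\C)N`

The bonds change among four atoms: N5, N1, N6 and C3. In the open chain `C/[N:5]=[N:1]/[N:6]=[C:3](\C)N` they stand in a row. N5 carries a methyl group and is double-bonded to N1, N1 is joined by a single bond to N6, and N6 is double-bonded to C3, the carbon that holds a methyl group and an amino group. The two ends of the row, N5 and C3, have as yet nothing between them.

In the product `C[N:5]1[N:1]=[N:6][C:3]1(C)N` they are joined. C3-N5 forms, and that closes the chain. The other bonds have to shift to make room for it. C3-N6 drops to a single bond. N1-N5 drops to a single bond. N1-N6 rises to a double bond. So C3 ends with four single bonds, and the only double bond left lies between the two nitrogen atoms in the middle of the old chain. At the saddle point the reacting atoms form a ring of four atoms, and nothing outside this ring is made or broken.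

For somebody who wants to know whether such a closure is within reach, two things are open. How high is the barrier? And how much does the answer depend on the level at which the energy is taken?

One convention comes before any figure: energies are given in electronic energy at B3LYP-D3(BJ)/def2-SVP in the gas phase, unless something else is named, and a barrier is counted from the minimum at the reactant end of the path. The saddle point and the minima on both sides were optimised at that level, and every other level named below is a single point on those same structures.

For the closure itself the optimisation yields a barrier in electronic energy above the minimum at the reactant end of the path at B3LYP-D3(BJ)/def2-SVP in the gas phase that comes to 24.3 kcal/mol. The ring as a product comes with a reaction energy in electronic energy between the minima at the two ends of the path at B3LYP-D3(BJ)/def2-SVP in the gas phase that comes to 16.2 kcal/mol.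

The nearest relative by name is the same level with its dispersion term taken away. There the calculation finds a barrier in electronic energy above the minimum at the reactant end of the path at B3LYP/def2-SVP//B3LYP-D3(BJ)/def2-SVP in the gas phase that comes to 24.7 kcal/mol. As for that term, at B3LYP-D3(BJ)/def2-SVP, in electronic energy, the D3(BJ) dispersion term moves the barrier, counted from the minimum at the reactant end of the path, by 0.5 kcal/mol, which counts as about the same.

Next in the row is M06-2X/def2-TZVP, which returns a barrier in electronic energy above the minimum at the reactant end of the path at M06-2X/def2-TZVP//B3LYP-D3(BJ)/def2-SVP in the gas phase that comes to 25.9 kcal/mol. The closed ring has here a reaction energy in electronic energy between the minima at the two ends of the path at M06-2X/def2-TZVP//B3LYP-D3(BJ)/def2-SVP in the gas phase that comes to 14.2 kcal/mol. Set against B3LYP-D3(BJ)/def2-SVP, M06-2X/def2-TZVP//B3LYP-D3(BJ)/def2-SVP raises the barrier, counted from the minimum at the reactant end of the path, by 1.6 kcal/mol, both in electronic energy in the gas phase.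

The remaining level is ωB97M-V/def2-TZVP, and its single points yield a barrier in electronic energy above the minimum at the reactant end of the path at ωB97M-V/def2-TZVP//B3LYP-D3(BJ)/def2-SVP in the gas phase that comes to 23.7 kcal/mol. For the product the same single points lead to a reaction energy in electronic energy between the minima at the two ends of the path at ωB97M-V/def2-TZVP//B3LYP-D3(BJ)/def2-SVP in the gas phase that comes to 12.1 kcal/mol. Set against B3LYP-D3(BJ)/def2-SVP, ωB97M-V/def2-TZVP//B3LYP-D3(BJ)/def2-SVP moves the barrier, counted from the minimum at the reactant end of the path, by 0.6 kcal/mol, which counts as about the same, both in electronic energy in the gas phase.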